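As drawn, `CC(=O)[C:3]#[N+:6][O-:8]` carries an acetyl group on C3, the carbon end of a linear three-atom unit in which N6 bears a formal positive charge and O8 a formal negative one. Its partner, `c1csc([CH:4]=[CH2:5])n1`, is a vinyl group attached to a thiazole ring: C4 holds the ring, while C5 is an unsubstituted methylene end. In the product `CC(=O)[C:3]1=[N:6][O:8][C@H:4](c2nccs2)[CH2:5]1` two new bonds are found. C3-C5 forms and O8-C4 forms, so a five-membered heterocycle closes with the thiazole on the carbon next to oxygen. Along the way C3-N6 drops to a double bond and C5-C4 drops to a single bond. At the saddle point the reacting atoms form a ring of five atoms.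

Every stationary point of this case was optimised at B3LYP-D3(BJ)/def2-SVP; all other levels enter as single points on those structures. Two questions are open. How high is the barrier at each level, and by how much does each value differ from that of the geometry's own level?

As to conventions, the level is B3LYP-D3(BJ)/def2-SVP in the gas phase and the energies are given in electronic energy, unless something else is named; a barrier is counted from the separated molecules. The optimisation level itself yields a 2.4 kcal/mol barrier in electronic energy above the separated molecules at B3LYP-D3(BJ)/def2-SVP in the gas phase. The next level in the series returns a 9.0 kcal/mol barrier in electronic energy above the separated molecules at B3LYP/def2-SVP//B3LYP-D3(BJ)/def2-SVP in the gas phase. With the second basis set the calculation finds a 1.2 kcal/mol barrier in electronic energy above the separated molecules at B3LYP-D3(BJ)/6-31G(d)//B3LYP-D3(BJ)/def2-SVP in the gas phase. The fourth entry is a 6.1 kcal/mol barrier in electronic energy above the separated molecules at M06-2X/6-31G(d)//B3LYP-D3(BJ)/def2-SVP in the gas phase, and the fifth is a 7.5 kcal/mol barrier in electronic energy above the separated molecules at ωB97X-D/6-311+G(d,p)//B3LYP-D3(BJ)/def2-SVP in the gas phase.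

The reaction energies are taken in the same order. The series opens with a -45.0 kcal/mol reaction energy in electronic energy between the separate, relaxed molecules of the two sides at B3LYP-D3(BJ)/def2-SVP in the gas phase. Next comes a -38.6 kcal/mol reaction energy in electronic energy between the separate, relaxed molecules of the two sides at B3LYP/def2-SVP//B3LYP-D3(BJ)/def2-SVP in the gas phase, and then a -49.0 kcal/mol reaction energy in electronic energy between the separate, relaxed molecules of the two sides at B3LYP-D3(BJ)/6-31G(d)//B3LYP-D3(BJ)/def2-SVP in the gas phase. The remaining two entries are a -56.9 kcal/mol reaction energy in electronic energy between the separate, relaxed molecules of the two sides at M06-2X/6-31G(d)//B3LYP-D3(BJ)/def2-SVP in the gas phase and a -50.1 kcal/mol reaction energy in electronic energy between the separate, relaxed molecules of the two sides at ωB97X-D/6-311+G(d,p)//B3LYP-D3(BJ)/def2-SVP in the gas phase.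

What remains is the set of differences against the geometry's own level, for this one saddle point only. Going from B3LYP-D3(BJ)/def2-SVP to B3LYP/def2-SVP//B3LYP-D3(BJ)/def2-SVP, in electronic energy in the gas phase, raises the barrier, counted from the separated molecules, by 6.5 kcal/mol. Going from B3LYP-D3(BJ)/def2-SVP to B3LYP-D3(BJ)/6-31G(d)//B3LYP-D3(BJ)/def2-SVP, in electronic energy in the gas phase, lowers the barrier, counted from the separated molecules, by 1.2 kcal/mol. Going from B3LYP-D3(BJ)/def2-SVP to M06-2X/6-31G(d)//B3LYP-D3(BJ)/def2-SVP, in electronic energy in the gas phase, raises the barrier, counted from the separated molecules, by 3.7 kcal/mol. Going from B3LYP-D3(BJ)/def2-SVP to ωB97X-D/6-311+G(d,p)//B3LYP-D3(BJ)/def2-SVP, in electronic energy in the gas phase, raises the barrier, counted from the separated molecules, by 5.1 kcal/mol.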